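Let us put both starting materials on the board before we touch anything. Here is the one we begin with: `N[c:9]1[nH][c:4](O)[cH:12][cH:1]1`. And next to it: `C([C:6]#[CH:14])[CH2:2][NH:7][CH:3]=[O:11]`.

The first reaction starts from a pyrrole. The ring has five members, four carbons and one nitrogen, and the nitrogen keeps its hydrogen. C9 and C4 are the two carbons that flank the nitrogen; C9 bears an amino group and C4 a hydroxyl group. C1 and C12 are the remaining two ring carbons, each with one hydrogen; C1 is joined to C9, C12 to C4, and C1 and C12 to each other. We tally the bonds to hydrogen while we are here: two on the amino group, one on the ring nitrogen, one on the hydroxyl oxygen, one each on C1 and C12, six altogether.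

The second reaction starts from an open chain. At one end sits a terminal alkyne, C6 triply bonded to C14, and C14 carries the alkyne hydrogen. From C6 we walk over an unlabelled methylene group to C2, another methylene group, and one of its two hydrogens is H2. C2 is bonded to N7, which has a hydrogen of its own, and N7 is bonded to the formyl carbon C3, which is doubly bonded to O11 and carries one hydrogen. The chain is a formamide with a butynyl group on nitrogen. The tally here: one hydrogen on C14, two on the unlabelled methylene group, two on C2, one on N7, one on C3, seven altogether.

Now we let the pyrrole react: `N[c:9]1[nH][c:4](O)[cH:12][cH:1]1>>N[C@:9]12N[C@@:4]1(O)[CH:12]=[CH:1]2`. One bond forms, C9-C4, across the ring between the two carbons next to nitrogen. No bond breaks. C9-C1 drops to a single bond, C12-C4 drops to a single bond, and C1-C12 rises to a double bond. The product therefore holds two rings that share the new bond. One has three members, the nitrogen and the two carbons it was already bonded to; the other has four members, all carbon, with the one double bond left in the molecule. The amino and hydroxyl groups stay where they were, now on the two carbons common to both rings, and each of these carbons is drawn as a stereocentre. All six bonds to hydrogen are still there, between the same atoms.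

Then the chain: `C([C:6]#[CH:14])[CH2:2][NH:7][CH:3]=[O:11]>>C1[CH:6]=[CH:14][O+:11]=[CH:3][NH:7][CH-:2]1`. Two bonds form and one breaks. O11-C14 forms, the formyl oxygen reaching the terminal alkyne carbon, and a ring closes. C2-H2 breaks and C6-H2 forms: H2 leaves the methylene carbon next to nitrogen and ends on the inner alkyne carbon. C6-C14 drops from a triple bond to a double bond. The ring has seven members: five carbons, one nitrogen, one oxygen. In the drawing O11 carries a positive formal charge and C2 a negative one, charges the starting chain did not have.

We step back and look at the board. Both begin with one molecule that contains nitrogen and oxygen, both make a new ring bond within that molecule, and both end with a single product of the same atoms. They part in several respects. The pyrrole is cyclic at the start and turns into a fused bicycle; the formamide is open at the start and turns into one ring. The pyrrole's new bond joins carbon to carbon; the chain's ring-closing bond joins oxygen to carbon. The bicycle is drawn without formal charges, the seven-membered ring with two. And in the chain an atom changes its place, which nothing in the pyrrole does.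

Sorting the pair by what the drawings show, one or more of the bonds that form or break in the second reaction end at a hydrogen atom, in the first reaction none does; both start from one molecule and end as one.

The level is ωB97M-V/def2-TZVP on geometries from B3LYP-D3(BJ)/def2-SVP in the gas phase throughout; each barrier is counted from the minimum at the reactant end of the path. Temperature 298.15 K; zero-point and thermal terms from a frequency calculation at B3LYP-D3(BJ)/def2-SVP.

The first reaction's barrier in kcal/mol: electronic energy 96.6; with zero-point energy 93.4; enthalpy 93.2; free energy (harmonic, 1 atm) 94.1; free energy (low modes after Grimme, 1 M) 93.9. For the second reaction, in kcal/mol: 97.7 in electronic energy, 94.9 with zero-point energy, 93.7 as an enthalpy, 97.4 as a free energy (harmonic, 1 atm), 96.7 as a free energy (low modes after Grimme, 1 M).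

From 1 atm to 1 M neither free-energy barrier moves: in each reaction one species becomes one saddle point. Apart from the standard state, the last step moves the first reaction's barrier by -0.2 and the second's by -0.7 kcal/mol: the low modes' treatment after Grimme.

Setting the bicycle-forming pyrrole beside the ring-forming formamide, the second reaction's barrier is the higher in both: by 1.1 kcal/mol in electronic energy and by 2.8 kcal/mol in free energy (low modes after Grimme, 1 M), a gap wider by 1.7 kcal/mol. For the pyrrole, whose four reacting atoms are all carbons, -3.2 kcal/mol is the first reaction's zero-point step; the 5,257 reactions from one molecule with no hydrogen among the atoms whose bonds form or break have a median of -1.9, with the first tenth at -3.3 and the last at -0.8 kcal/mol: it lies between the two tenths. With H2 passing from C2 to C6, carbon to carbon, -2.8 kcal/mol is the second reaction's zero-point step; the 830 reactions from one molecule, where a hydrogen goes from carbon to carbon, have a median of -3.7, with the first tenth at -5.2 and the last at -2.7 kcal/mol: it lies between the two tenths. Pyrrole and butynyl formamide side by side, zero-point energy shifts the first reaction's barrier by -3.2 and the second's by -2.8 kcal/mol: the two steps are about the same. Recall our tally of bonds to hydrogen on the board: above 2,500 cm-1 the first reaction has six modes in the reactant and six at the saddle point, the second seven and six; in both the first count equals the number of bonds to hydrogen atoms. In the chain C2-H2 is the bond that breaks and C6-H2 the bond that forms, and the modes above 2,500 cm-1 move the first reaction's barrier by -1.0 and the second's by -4.4 kcal/mol: the second reaction's part is the lower by 3.4 kcal/mol; all other modes together move the first's by -2.2 and the second's by +1.6 kcal/mol. Among pairs set up like ours, one with a hydrogen on the move and one with carbons alone, in 79 of 100 pairs of this kind the zero-point step is the lower where a hydrogen is among the atoms whose bonds form or break; in this pair the two steps are about the same.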